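`c1cccc2c1[C@@H](O)C[C@H]2[N:3](CC#C)CC#C.C=C[CH2:8][Br:6]`

We have two bonds on the board, N3-C8 and C8-Br6, and this is the step that changes them: `c1cccc2c1[C@@H](O)C[C@H]2[N:3](CC#C)CC#C.C=C[CH2:8][Br:6]>>[C@@H]1(c2ccccc2[C@@H](O)C1)[N+:3](CC#C)([CH2:8]C=C)CC#C.[Br-:6]`. N3-C8 forms and C8-Br6 breaks. The drawing shows a substitution of halide by a tertiary amine.

Let us see what sits on the reacting atoms. In the substrate, N3 carries three carbon substituents: two arms that each finish in a carbon-carbon triple bond, and one ring carbon. That ring has five members, shares an edge with a benzene ring and carries a hydroxyl group. In the allyl bromide, C8 is a methylene carbon with a vinyl group on one side and Br6 on the other. In the product, N3 bears four carbon substituents and a formal positive charge, and Br6 is a bromide ion.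

Now our questions. How close are N3 and C8 at the saddle, how stretched is C8-Br6, and how straight is the line through the three atoms? Our reference for the breaking bond is C8-Br6 at 1.97 Å at the reactant end. The optimised saddle point has lengths of 1.97 Å for N3-C8 and 2.67 Å for C8-Br6 at the saddle point, along with an angle N3-C8-Br6 of 158° in the transition structure. For the new bond we also note N3-C8 of length 1.54 Å at the path's product end.

How far has each bond changed at the saddle point? Here GFN2-xTB provided both the charges and the Wiberg bond orders. The computation returns an N3-C8 bond order of 0.39 at the transition state beside a C8-Br6 bond order of 0.38.

Which partner gives electrons to the other? In the computed structure, the substrate has given up charge at the saddle point, and the allyl bromide has taken up charge at the saddle point.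

How high is this step? First, energies are gas-phase electronic energy, measured from the two partners' complex, where nothing else is named. Coordinates and energies rest on OrbMol v2, a neural network potential. The step faces a 33.6 kcal/mol barrier in the calculation. One initial conformer stands behind the barrier. The potential aims to copy ωB97M-V/def2-TZVPD.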